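I start with the drawing, `NC(=O)[CH2:3]/[CH:5]=[CH:2]\[CH:4]=[CH2:9]`. C3 carries H3 and sits next to the carbonyl carbon of the primary amide group. On its other side C3 is bonded to C5. From C5 the chain runs through C2 and C4 to the terminal methylene C9.

Now the product, `NC(=O)/[CH:3]=[CH:5]/[CH:2]=[CH:4]\[CH3:9]`. The former H3 is on C9, which has become a methyl group. H3-C3 breaks and H3-C9 forms. The chain between them adjusts. C3-C5 rises to a double bond. C5-C2 drops to a single bond. C2-C4 rises to a double bond. C4-C9 drops to a single bond. The whole reaction is `NC(=O)[CH2:3]/[CH:5]=[CH:2]\[CH:4]=[CH2:9]>>NC(=O)/[CH:3]=[CH:5]/[CH:2]=[CH:4]\[CH3:9]`. In the transition state, the amide carbonyl group is s-trans to the forming C3-C5 double bond.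

How high is the saddle point? And which number do I mean when I say the barrier? I fix a convention: unless something else is named, an energy here is an electronic energy at ωB97M-V/def2-TZVP on geometries from B3LYP-D3(BJ)/def2-SVP in the gas phase, and a barrier is counted from the reactant at its lowest located minimum.

Under that convention the calculation gives a barrier of 37.5 kcal/mol in electronic energy above the reactant at its lowest located minimum at ωB97M-V/def2-TZVP//B3LYP-D3(BJ)/def2-SVP in the gas phase.

That is the bare electronic figure. Next comes the zero-point energy. Zero-point energy is the vibrational energy a molecule keeps even in its lowest quantum state. With it included I get a barrier of 34.7 kcal/mol in electronic energy with zero-point energy above the reactant at its lowest located minimum at ωB97M-V/def2-TZVP//B3LYP-D3(BJ)/def2-SVP in the gas phase.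

On to the enthalpy. The saddle point now shows a barrier of 34.0 kcal/mol in enthalpy above the reactant at its lowest located minimum at ωB97M-V/def2-TZVP//B3LYP-D3(BJ)/def2-SVP in the gas phase.

Now the free energy, with all modes harmonic. The computed value is a barrier of 36.2 kcal/mol in free energy (harmonic, 1 atm) above the reactant at its lowest located minimum at ωB97M-V/def2-TZVP//B3LYP-D3(BJ)/def2-SVP in the gas phase.

What does the standard state do? At the other standard state the saddle point stands at a barrier of 36.2 kcal/mol in free energy (harmonic, 1 M) above the reactant at its lowest located minimum at ωB97M-V/def2-TZVP//B3LYP-D3(BJ)/def2-SVP in the gas phase.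

One reactant, one product, so I move on.

From where do I count? There is a second starting point, the minimum in which the path itself ends on the reactant side. Counted from there, I find a barrier of 34.4 kcal/mol in electronic energy above the minimum at the reactant end of the path at ωB97M-V/def2-TZVP//B3LYP-D3(BJ)/def2-SVP in the gas phase.

Back to the lowest minimum for the remaining question. How are the low modes treated? With that treatment I arrive at a barrier of 35.5 kcal/mol in free energy (low modes after Grimme, 1 atm) above the reactant at its lowest located minimum at ωB97M-V/def2-TZVP//B3LYP-D3(BJ)/def2-SVP in the gas phase.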